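Take the reaction as drawn and read its groups: `C[C@H:8]1[C:1](=O)[CH:6]=[C:7]1C(F)(F)F>>C/[CH:8]=[C:7](\C(F)(F)F)[CH:6]=[C:1]=O`. As drawn, from left to right, this step is an electrocyclic ring opening of a cyclobutenone to a vinylketene. What sits on the reacting atoms? C1 carries the carbonyl oxygen, C8 carries the methyl group and is a stereocentre as drawn, C7 carries the trifluoromethyl group, and C6 carries a hydrogen. What is the molecule on the left? It is a ring of four carbon atoms, with one carbon-carbon double bond in the ring and a ketone carbonyl as part of it. And the molecule on the right? It is an open chain, with a ketene unit at one terminus and a carbon-carbon double bond bearing the methyl and trifluoromethyl groups at the other. Which bond is gone? It is C1-C8, the ring bond between the carbonyl carbon and the carbon with the methyl group. Does a bond form between atoms that were apart? No, none does. The new double bonds lie along the chain: C1-C6 rises to a double bond, C7-C8 rises to a double bond, and C6-C7 drops to a single bond. On the right, C1 has two double bonds, one to oxygen and one to C6. The stereocentre at C8 is gone, and the drawing places the methyl and trifluoromethyl groups on the same side of C7-C8. In this class one molecule becomes another; each reaction energy is the difference between the reactant and the product, each at its lowest located minimum: what the product side has, less what the reactant side has; the level is B3LYP-D3(BJ)/def2-SVP in the gas phase, for geometries and harmonic frequencies too. This step's reaction energy: -5.2 kcal/mol in electronic energy, -6.3 kcal/mol with zero-point energy; the correction is -1.1 kcal/mol. The correction is a change in zero-point energy, the energy that every vibration keeps even at absolute zero: as many molecules leave as entered, and what changes is how stiff the vibrations are. Across all classes, over 14,077 computed steps in which one molecule becomes another (none larger than 26 non-hydrogen atoms), the median of the corrections is 0.0 kcal/mol and four in five fall between -0.9 kcal/mol and +1.8 kcal/mol; where no class is known, nothing is added to the electronic reaction energy; keep a margin of 1.8 kcal/mol. In this one class 919 steps are counted: median correction -1.0 kcal/mol, four fifths of them between -1.3 kcal/mol and -0.6 kcal/mol; this step's own correction lies inside that range. Knowing the class sharpens the estimate: take 1.0 kcal/mol off the electronic reaction energy of a further step to reach the one with zero-point energy, margin 0.4 kcal/mol (how far that range reaches from its median); the two margins come from how far the corrections scatter; the error of the level itself is in neither. Worked on this step, the rule by the count of molecules keeps -5.2 kcal/mol; computed: -6.3 kcal/mol; 1.1 kcal/mol apart, inside the count's margin of 1.8 kcal/mol. With the class known, -5.2 kcal/mol less 1.0 kcal/mol comes to -6.2 kcal/mol, which leaves 0.1 kcal/mol to the computed -6.3 kcal/mol, inside the class's margin of 0.4 kcal/mol; here the class's rule comes nearer.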